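Which bonds have to be made and broken between the labelled atoms of `CC(=O)N(C)[C@@H:8]1[CH2:7][C@H:6]2[CH:9]=[CH:10][C@@H:5]1[CH:4]=[CH:3]2>>CC(=O)N(C)[CH:8]=[CH2:7].[cH:6]1[cH:9][cH:10][cH:5][cH:4][cH:3]1`?

As drawn, from left to right, this step is a retro-Diels-Alder loss of an alkene from a bicyclooctadiene to an arene.

What is the reactant? It is a bicyclic carbon frame that carries one amide substituent. The bridgehead carbons C5 and C6 are joined by three bridges of two carbons each: C4 and C3 with a double bond between them, C10 and C9 with a double bond between them, and C8 and C7 with a single bond between them. The ring made up of the two unsaturated bridges and the bridgeheads has six atoms.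

What sits on the reacting atoms? C5 and C6 bear one hydrogen each, as do C3, C4, C9 and C10. C7 is a methylene carbon with two hydrogens. C8 bears one hydrogen and the amide nitrogen, and that nitrogen also carries a methyl group and an acetyl group. C5, C6 and C8 are the three stereocentres as drawn.

Which bonds break? Two do: C6-C7 and C5-C8, which tie the saturated bridge to the bridgeheads. No new bond forms between atoms that are unbonded in the reactant.

Which bonds change in order? C8-C7 rises to a double bond. C6-C9, C6-C3, C10-C5 and C5-C4, single in the reactant, gain double-bond character. C9-C10 and C4-C3 are drawn double in the reactant and stand as ring bonds of benzene in the product.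

What is new in the products? One is `[cH:6]1[cH:9][cH:10][cH:5][cH:4][cH:3]1`, benzene, with a six-membered ring of C3, C4, C5, C6, C9 and C10 and one hydrogen on each atom. The other is `[CH2:7]=[CH:8]N(C)C(C)=O`, whose new alkene has the amide nitrogen on C8 and two hydrogens on C7.

Both barriers count from the reactant at its lowest located minimum, at B3LYP-D3(BJ)/def2-SVP in the gas phase, with geometries and harmonic frequencies of that level; in this class one molecule passes through the saddle point. Added here is the change in zero-point energy, the energy that a molecule's vibrations keep even at absolute zero. A correction of -2.5 kcal/mol leads from 25.6 kcal/mol in electronic energy to 23.1 kcal/mol with zero-point energy. Four in five of 113 counted reactions of the class show a correction from -3.0 kcal/mol to -2.5 kcal/mol, median -2.7 kcal/mol. Taking 2.7 kcal/mol off the electronic barrier of each of these reactions gave the one with zero-point energy to within 0.3 kcal/mol in at least four cases in five: the margin to keep. Here: 22.9 kcal/mol with the median correction, 23.1 kcal/mol by the calculation: 0.2 kcal/mol apart, inside the margin. With the geometries unchanged, a better level, ωB97M-V/def2-TZVP, gives this step an electronic barrier of 32.9 kcal/mol.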